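`Cl[C:3]#[N+:1][O-:2].CO/[CH:7]=[CH:5]\C`

C3 of the nitrile oxide `Cl[C:3]#[N+:1][O-:2]` bears a chlorine atom as its sole substituent. C3 is joined by a triple bond to N1, and N1 by a single bond to O2; N1 carries the positive formal charge and O2 the negative one. The other reactant, `CO/[CH:7]=[CH:5]\C`, is an alkene with one substituent at each end of its double bond. C7 bears a methoxy group, attached through its oxygen, and C5 bears a methyl group, while each of these two carbons also carries one hydrogen. The double bond is drawn (Z), with the methoxy and methyl groups on the same side of it. The reaction as a whole is `Cl[C:3]#[N+:1][O-:2].CO/[CH:7]=[CH:5]\C>>CO[C@@H:7]1[O:2][N:1]=[C:3](Cl)[C@@H:5]1C`. Two bonds form in the same step: the new bond C3-C5 forms between the chlorine-bearing carbon and the methyl-bearing alkene carbon, and the new bond O2-C7 forms between the oxygen and the methoxy-bearing alkene carbon. C3-N1 drops from a triple to a double bond, and C5-C7 drops to a single bond. The product, `CO[C@@H:7]1[O:2][N:1]=[C:3](Cl)[C@@H:5]1C`, is an isoxazoline, a neutral five-membered ring with no formal charges. Its ring runs through O2, N1, C3, C5 and C7 and closes back to O2. The chlorine atom stays on C3, which is now a ring carbon between N1 and C5. The methyl group stays on C5, which is bonded to C3 and C7 and keeps its hydrogen. The methoxy group stays on C7, which now carries two oxygens, the ring atom O2 and the methoxy oxygen. C5 and C7 are the two stereocentres of the product as drawn. A card of this reaction's class is counted over 43 reactions that we have computed ourselves, each with a path that joins its two ends; each is, as drawn, a 1,3-dipolar cycloaddition of a nitrile oxide to an alkene; all of them pair a nitrile oxide with a (Z)-1,2-disubstituted alkene, and vary in the group on the nitrile oxide's carbon and in the (Z) group across the double bond from the methyl group. A barrier counts from the separated molecules; all energies are electronic, at ωB97M-V/def2-TZVP//B3LYP-D3(BJ)/def2-SVP in the gas phase. From 7.0 kcal/mol to 14.9 kcal/mol run the middle eight tenths of the card's barriers; the median of all is 10.3 kcal/mol. How far such an estimate carries, the members show: left out in turn and given the median of the others, they are missed by 2.7 kcal/mol on the mean; for 37% of them the estimate lies within two kcal/mol. For this reaction the estimate, the median of the other members, is 10.3 kcal/mol. Its calculated barrier is 6.8 kcal/mol. Against the card's middle eight tenths this barrier lies under the span's lower end. The estimate is 3.5 kcal/mol too high; this miss is larger than the card's mean error, 2.7 kcal/mol. At the saddle point, for C3-C5 eight of ten of the card's reactions have 2.18 Å to 2.34 Å, the card estimates 2.24 Å, and the calculation gives 2.31 Å; for O2-C7 eight of ten of the card's reactions have 2.32 Å to 2.65 Å, the card estimates 2.47 Å, and the calculation gives 2.67 Å. As judged by how far its bonds have changed, the saddle point is early.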